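Notes on one step, to reread later: `C/[C:6](=[CH:2]/[C:1](C1CCCC1)=[O:5])[O:9][CH:3]=O>>C[C:6](/[CH:2]=[C:1](/C1CCCC1)[O:5][CH:3]=O)=[O:9]`.

The forecaster pictured the formyl group leaving the enol oxygen O9 and crossing the conjugated framework to the carbonyl oxygen O5. It expected the old ketone oxygen to become the new enol ester oxygen, and it expected the old enol oxygen to end up as a ketone oxygen.

As drawn, from left to right, this step is a 1,5-shift of an acyl group between the two oxygens of an enol ester of a 1,3-dicarbonyl compound.

Now the drawing, atom by atom. On the left, O9 sits on C6, which also carries the methyl group, and C6 is double-bonded to C2. C2 is joined to C1, which holds the carbonyl oxygen O5 and the cyclopentyl group. C3 is the formyl carbon: it is bonded to O9, double-bonded to its own oxygen, and carries one hydrogen. Going to the right, O5-C3 forms and O9-C3 breaks. C1-C2 rises to a double bond and C6-O9 rises to a double bond. O5-C1 drops to a single bond and C2-C6 drops to a single bond. On the right, C6 is a ketone carbon with its methyl group, and C1 holds the cyclopentyl group and the formate oxygen.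

The forecaster pictured a cyclic process with O5 attacking C3 as O9-C3 let go and the double bonds shifted along. It expected C3 to pass through a tetrahedral-like arrangement with both oxygens partly bound. The forecaster reasoned that the two ends would differ only in which carbon carries the enol ester. It concluded that the transition state should lie centrally. The forecaster judged that the forming and breaking bonds would be nearly equal in length, with the forming one a shade longer. For the barrier, the forecaster reasoned that the conjugation would have to be disrupted. It thought that C3 would have to accept a second oxygen with no outside help, and it reasoned that both demands would add to the barrier. It expected the small size of the formyl group to keep the barrier from being very high.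

Now the calculation, beginning with the geometry. The saddle point has a single imaginary frequency of 337i cm-1, and the path runs in one stage.

Take the bond that has to break. The path opens with O9-C3 measuring 1.36 Å at the reactant end of the path. The transition state has O9-C3 measuring 1.66 Å at the transition state. The forecast of 1.92 Å for O9-C3 came out 0.26 Å too long.

The forming bond comes next. The path closes with O5-C3 measuring 1.37 Å at the product end of the path. The optimised saddle point has O5-C3 measuring 1.68 Å at the transition state. The forecast of 1.98 Å for O5-C3 came out 0.30 Å too long. O5-C3 at the transition state, 1.68 Å, and O9-C3, 1.66 Å, are about the same.

Lengths alone leave the electronic side open, so on to bond orders and charges. The bond orders are of Wiberg's kind, in the IAO basis and the charges are IAO charges, at B3LYP-D3(BJ)/def2-SVP. The two bonds to C3 stand at O5-C3 with a bond order of 0.53 at the transition state and O9-C3 with a bond order of 0.56. Around C2 the calculation has C1-C2 with a bond order of 1.35 and C2-C6 with a bond order of 1.37. The two carbon-oxygen bonds of the framework carry C6-O9 with a bond order of 1.37 and O5-C1 with a bond order of 1.38.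

For the oxygen that takes up the formyl group there is -0.43 e on O5 at the reactant end of the path and -0.37 e on O5 at the transition state. For the oxygen that gives it up there is -0.31 e on O9 at the reactant end of the path and -0.36 e on O9 at the transition state. The formyl carbon has 0.42 e on C3 at the reactant end of the path and 0.42 e on C3 at the transition state.

How far along is the step at the saddle point? O5-C3 has made 52% of its change in bond order, and O9-C3 has made 47% of its change in bond order. The two forming and breaking bonds have made 50% of their change in bond order on average. At the transition state, O5-C3 and O9-C3 are about equally far along. The imaginary mode adds its own numbers: of the stretching of the two forming and breaking bonds in the imaginary mode, O5-C3 makes up 51%, and of the stretching of the two forming and breaking bonds in the imaginary mode, O9-C3 makes up 49%. The blind forecast that the transition state would be central holds: the saddle point is central.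

Last, the energy. Unless something else is named, an energy here is a free energy (low modes after Grimme, 1 atm) at PBE0-D3(BJ)/def2-SVP on geometries from B3LYP-D3(BJ)/def2-SVP in the gas phase, and a barrier is counted from the minimum at the reactant end of the path. The climb to the saddle point comes to a barrier of 8.6 kcal/mol in free energy (low modes after Grimme, 1 atm) above the minimum at the reactant end of the path at PBE0-D3(BJ)/def2-SVP//B3LYP-D3(BJ)/def2-SVP in the gas phase. The blind forecast of 28.0 kcal/mol for the barrier in free energy (low modes after Grimme, 1 atm) above the minimum at the reactant end of the path at PBE0-D3(BJ)/def2-SVP//B3LYP-D3(BJ)/def2-SVP in the gas phase came out 19.4 kcal/mol too high.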